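`CC(C)/[CH:1]=[S+:2]/[O-:4].C/[CH:9]=[CH:3]/C>>CC(C)[C@@H:1]1[S:2][O:4][C@H:3](C)[C@H:9]1C`

`CC(C)/[CH:1]=[S+:2]/[O-:4].CS(=O)(=O)/[CH:9]=[CH:3]/C>>CC(C)[C@@H:1]1[S:2][O:4][C@H:3](C)[C@H:9]1S(C)(=O)=O`

The two reactions drawn here belong to one class: read from left to right, each is a 1,3-dipolar cycloaddition of a sulfine (a thiocarbonyl oxide) to an alkene.

What stays the same in both the methyl member and the methylsulfonyl member is the sulfine: C1 carries an isopropyl group and one hydrogen and is double-bonded to S2, and S2 is bonded to O4, with a positive charge drawn on S2 and a negative charge on O4. The other partner is an alkene, C9 double-bonded to C3, and C3 carries a methyl group in both. The bond changes are shared as well. Two bonds form, C1-C9 and O4-C3, so the carbon and oxygen ends of the sulfine close onto the two alkene carbons. No bond breaks as drawn: C1-S2 drops to a single bond, and C9-C3 drops to a single bond. The one change sits on C9, an atom of the new C1-C9 bond: the methyl member has a methyl group there, and the methylsulfonyl member has a methylsulfonyl group, joined to C9 through its own sulfur, which carries two oxygens and a methyl. Each product is a saturated ring of five atoms, C1, S2, O4, C3 and C9, uncharged as drawn.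

The numbers compared are electronic energies in the gas phase; either member's barrier starts from the separated molecules; gaps of 1.0 kcal/mol or less are left uncalled; both levels use one set of geometries, optimised at B3LYP-D3(BJ)/def2-SVP. At M06-2X/def2-TZVP one finds a barrier of 19.0 kcal/mol for the methyl member and of 14.5 kcal/mol for the methylsulfonyl member; the methylsulfonyl member's is the lower by 4.5 kcal/mol. The methyl member comes to a barrier of 19.2 kcal/mol at ωB97M-V/def2-TZVP, the methylsulfonyl member to one of 14.2 kcal/mol; the methylsulfonyl member's is the lower by 5.0 kcal/mol. From M06-2X/def2-TZVP to ωB97M-V/def2-TZVP the methyl member's barrier moves by +0.2 kcal/mol and the methylsulfonyl member's by -0.3 kcal/mol; taken as the methylsulfonyl member's barrier less the methyl member's, the gap is -4.5 kcal/mol at M06-2X/def2-TZVP and -5.0 kcal/mol at ωB97M-V/def2-TZVP, a move of 0.5 kcal/mol. Taking the counted pairs of the class together, 481 pairs of 378 reactions, by size, the median move is 0.3 kcal/mol for a barrier and 0.2 kcal/mol for a gap, and eight gaps of ten move by 0.4 kcal/mol or less; 337 of the pairs have a gap that is called at M06-2X/def2-TZVP: at ωB97M-V/def2-TZVP the order is kept in 320 of these, turned round in none and too close to call in 17; the count takes in this pair too. For a further pair of this class, take the gap at M06-2X/def2-TZVP as the estimate of the gap at ωB97M-V/def2-TZVP, usually to within 0.4 kcal/mol; the barriers themselves move somewhat further: 0.3 kcal/mol in the median against 0.2 kcal/mol, less than twice as far; the 0.4 kcal/mol comes from the spread of the gaps' moves and says nothing of the error of either level. Here the gap moves by 0.5 kcal/mol, which is beyond the allowance of 0.4 kcal/mol; the methylsulfonyl member has the lower barrier at M06-2X/def2-TZVP and at ωB97M-V/def2-TZVP alike: the order holds.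

How often such an estimate holds was counted on some computed cases of the class; for further cases it may hold less often.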